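I start with what the forecaster had in hand. It saw the structures, the bonds that change, the level and the medium. It saw no number from the calculation. So I begin with the drawing too.

The reactant is `[OH+]=C([CH:4]=[CH2:6])[C:9](Cl)=[CH2:8]`. The oxygen is protonated and carries the formal positive charge. Two carbons sit on the carbonyl carbon, C4 and C9. C4 is joined by a double bond to the methylene end C6. C9 bears the chlorine and is joined by a double bond to the methylene end C8. That is the open chain.

The product is `OC1=[C:9](Cl)[CH2:8][CH2:6][CH+:4]1`. Its ring has five members. The hydroxy group sits on a ring carbon double-bonded to C9, and the formal positive charge now stands on C4. I commit to this reading of the change. C6-C8 is the new bond. C6-C4 drops to a single bond. C9-C8 drops to a single bond too.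

Now the forecaster's reasoning, step by step. The forecaster reasoned that protonation would spread the positive charge over the whole chain from C6 to C8. It reasoned that this protonation would make the closure feasible. It expected the lone pairs of the chlorine on C9 to soften the barrier. The forecaster thought the unsubstituted methylene ends would meet with little resistance. It expected some cost in bringing the open chain round and twisting its ends. The forecaster weighed these points and guessed a figure for the free-energy barrier. It expected the forming bond to stand between the open-chain separation and a full single bond. The forecaster judged the step clearly exothermic, so it expected a central transition state.

Now I turn to the calculation. I want the saddle point itself. The transition state carries a single imaginary frequency of 426i cm-1. The path has a single stage.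

Next comes the height, and for that I fix the terms. Energies are given in free energy (harmonic, 1 M) at ωB97M-V/def2-TZVP//B3LYP-D3(BJ)/def2-SVP in the gas phase, unless something else is named, and a barrier is counted from the reactant at its lowest located minimum. How high is the climb from the open chain? The calculation gives a barrier of 20.3 kcal/mol in free energy (harmonic, 1 M) above the reactant at its lowest located minimum at ωB97M-V/def2-TZVP//B3LYP-D3(BJ)/def2-SVP in the gas phase. The blind forecast of 14.0 kcal/mol for the barrier in free energy (harmonic, 1 M) above the reactant at its lowest located minimum at ωB97M-V/def2-TZVP//B3LYP-D3(BJ)/def2-SVP in the gas phase lies 6.3 kcal/mol under the calculated value.

Next I look at the new bond. The optimised structure has C6-C8 at 2.21 Å at the transition state. The forecast of 2.15 Å for C6-C8 is 0.06 Å shorter than the calculated value and counts as a hit. Then comes C6-C8 at 1.54 Å at the product end of the path. For the step as a whole I note a reaction energy in free energy (harmonic, 1 M) between the separate, relaxed molecules of the two sides at ωB97M-V/def2-TZVP//B3LYP-D3(BJ)/def2-SVP in the gas phase that comes to -10.2 kcal/mol.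

I still need the electronic side of the saddle point, so I fix those terms too. By bond order is meant the Wiberg bond order in the IAO basis, by charge the IAO charge, at B3LYP-D3(BJ)/def2-SVP. Three of the bonds that change show a bond order of 0.38 for C6-C8 at the transition state, a bond order of 1.45 for C6-C4 and a bond order of 1.45 for C9-C8.

I check the two methylene ends atom by atom. C6 carries -0.13 e on C6 at the reactant end of the path and -0.15 e on C6 at the transition state. C8 carries -0.17 e on C8 at the reactant end of the path and -0.19 e on C8 at the transition state.

One question remains: where on the path does the saddle point stand? C6-C8 has covered 36% of the way to its product bond order. The blind forecast that the transition state would be central does not hold: the saddle point is early.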